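Three bonds have to be made and two broken in `N#C[C:5]1=[CH:1]CCC1=O.FC(F)(F)[C:3](=[O:2])[O:8][OH:10]>>N#C[C@:5]12C(=O)CC[C@H:1]1[O:10]2.FC(F)(F)[C:3]([OH:2])=[O:8]`: C5-O10, C1-O10 and H10-O2 form, while O10-H10 and O10-O8 break. The step drawn here, read from left to right, is an epoxidation of an alkene by a peracid (the Prilezhaev reaction).

What are the two partners? The alkene `N#CC1=CCCC1=O` is a ring of five atoms that contains a carbon-carbon double bond and a ketone group, and it carries a cyano group outside the ring. The peracid `O=C(OO)C(F)(F)F` is trifluoroperacetic acid, an open chain with a peroxide unit.

Which atoms of the alkene react, and what stands on them? The reacting atoms are C5 and C1, the two ends of the double bond. C5 carries the cyano group, is joined to the ketone carbon of the ring and has no hydrogen. C1 carries one hydrogen and is joined to a methylene group of the ring. A further methylene group links that one to the ketone carbon. The cyano group and the ketone group thus both stand on C5, and C1 has neither of them as a neighbour.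

Which atoms of the peracid react? C3 is the carbonyl carbon, and it carries the trifluoromethyl group. O2 is its carbonyl oxygen. O8 joins C3 to O10, and O10 is the outer oxygen of the peroxide unit, the one that carries H10.

Where does O10 end up? O10-O8 breaks, and C5-O10 and C1-O10 form. C5-C1 drops to a single bond. O10 now bridges the two former alkene carbons, with the cyano group still on C5 and the hydrogen still on C1. The product `N#C[C@@]12O[C@@H]1CCC2=O` is an epoxide: a three-membered ring of two carbons and one oxygen, fused to the original ring of five atoms.

Where does H10 end up? O10-H10 breaks and H10-O2 forms. C3-O2 drops to a single bond, and O8-C3 rises to a double bond. The two oxygens on C3 have exchanged their roles: O2 is now the hydroxyl oxygen and O8 the carbonyl oxygen. The peracid has become trifluoroacetic acid, `O=C(O)C(F)(F)F`. The cyano group, the ketone group and the trifluoromethyl group stand unchanged on both sides of the reaction.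

At B3LYP-D3(BJ)/def2-SVP in the gas phase: electronic energies, counted from the complex of the two partners; a bond's progress is the share made of its change in Wiberg bond order between the path's two ends. The barrier comes to 22.8 kcal/mol, the reaction energy to -44.9 kcal/mol. At the saddle point C5-O10 measures 2.24 Å (bond order 0.22), C1-O10 measures 1.88 Å (bond order 0.41), H10-O2 measures 1.70 Å (bond order 0.13), O10-H10 measures 1.01 Å (bond order 0.73) and O10-O8 measures 1.81 Å (bond order 0.52). The 120 steps of its class, computed alike, have a median of 28% for how far the several forming and breaking bonds have come at the saddle point, and eight of ten lie between 23% and 32%; here it is 27% on the mean: this step lies inside that span. These steps split at their median reaction energy, -52.6 kcal/mol: the more downhill half has its saddle points at a median of 27%, the other half at 29%: in this class the bonds have come less far at the saddle points of the more downhill steps; this step is of the less downhill half. Three classes computed alike, in the order of their median reaction energies, each with that median and with the median of how far the bonds have come at its saddle points: this step's class, 120 steps: -52.6 kcal/mol, 28%; a Claisen-type [3,3]-sigmatropic rearrangement of an allyl vinyl or allyl aryl ether, sulfide or amine, 2,117 steps: -16.3 kcal/mol, 44%; a loss of carbon monoxide from a pyrrole-2,3-dione to an imidoylketene, 49 steps: +39.7 kcal/mol, 75%. Eight of ten or more of the steps of this step's class keep within 5 points of its median; allow for as much on a next step of the class; less far the more downhill that next step is. At the more reliable ωB97M-V/def2-TZVP the median reaction energy for the loss of carbon monoxide from a pyrrole-2,3-dione to an imidoylketene would be about +31 kcal/mol in place of +39.7 kcal/mol.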